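Bonds to make and break, by label, read from this drawing: `C[C:6](=[O:4])[CH:9]=[C:1]=[O:5].CCOC(=O)[C:8]#[CH:10]>>CCOC(=O)[c:8]1[o:4][c:6](C)[cH:9][c:1](=[O:5])[cH:10]1`. As drawn, from left to right, this step is a [4+2] cycloaddition of an alpha-oxoketene with an alkyne to a 4H-pyran-4-one.

On the left, the alpha-oxoketene has a methyl group and O4 on C6, one hydrogen on C9, and O5 on the ketene carbon C1, with C9 linking C6 to C1. Its partner is the alkyne, with an ethyl ester group on C8 and a hydrogen on the terminal carbon C10. The right side has one molecule, with a ring of six atoms. Two new bonds appear there: O4-C8 joins the ketone oxygen to the ester-bearing alkyne carbon, and C1-C10 joins the ketene carbon to the terminal alkyne carbon. No bond is lost outright. O4-C6 drops to a single bond, and so does C9-C1. C6-C9 rises to a double bond. C8-C10, a triple bond in the alkyne, is a double bond in the ring. O4, now a ring oxygen, stands between C6 and C8. C1 stands between C9 and C10, with O5 as a carbonyl oxygen outside the ring.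

Reaction energies are differences between the separate, relaxed molecules of the two sides; the energies are electronic, in the gas phase; the geometries come from B3LYP-D3(BJ)/def2-SVP and stay the same at both levels. This step's reaction energy is -60.5 kcal/mol at B3LYP/def2-SVP and -66.4 kcal/mol at B3LYP-D3(BJ)/def2-SVP: the reaction energy shifts by -5.9 kcal/mol. Over 277 counted steps of this class, the shift has its median at -6.0 kcal/mol; -7.2 kcal/mol to -4.8 kcal/mol holds eight of ten; this step, one of those counted, lies inside that span. For a further step in this class, its reaction energy at B3LYP/def2-SVP less 6.0 kcal/mol stands for the one at B3LYP-D3(BJ)/def2-SVP, give or take 1.2 kcal/mol (how far that span reaches from its median); what the margin covers is the shift's spread among the counted steps, not the error of either level. This step by the rule: -60.5 kcal/mol less 6.0 kcal/mol comes to -66.5 kcal/mol, against -66.4 kcal/mol at B3LYP-D3(BJ)/def2-SVP; the difference, 0.1 kcal/mol, is inside the margin.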